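Read from the left side of `CC(C)C/[C:7](=[CH:9]/[C:4](C)=[N:5]/C)[CH3:8]>>CC(C)C[C:7](/[CH:9]=[C:4](/C)[NH:5]C)=[CH2:8]`, the carbon C7 carries an isobutyl group and the methyl carbon C8, and C8 holds H8 among its three hydrogens. C9 bears one hydrogen and links C7 to C4. C4 carries a methyl group of its own, while N5 carries a methyl group and holds no hydrogen. On that side C7-C9 and C4-N5 are drawn as double bonds, with C9-C4 and C8-C7 as single bonds. On the right side the former H8 stands on N5 and C8 is a methylene end on C7. H8-C8 breaks and H8-N5 forms in the same step. C8-C7 and C9-C4 rise to double bonds, and C7-C9 and C4-N5 drop to single bonds.

The step drawn here, read from left to right, is a [1,5] sigmatropic shift of hydrogen from a methyl group, cis to the imine carbon and facing the lone pair of nitrogen, to the nitrogen of a 1-azadiene, giving a dienamine.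

The forecaster reasoned that H8 had to bridge two atoms far apart in the extended chain and that the nitrogen lone pair would help somewhat. The cost of that bridge should set the barrier. The forecaster judged the shift thermally allowed and expected a single concerted motion with no intermediate. The forecaster thought that the imine should be a little more stable than the dienamine, so the transition state should lie past the midpoint. The forecaster inferred that H8-C8 should change before H8-N5.

Throughout the path, energies are given in electronic energy at B3LYP-D3(BJ)/def2-SVP in the gas phase and a barrier is counted from the minimum at the reactant end of the path, unless something else is named, and by bond order is meant the Wiberg bond order in the IAO basis, by charge the IAO charge. Where does the transition state lie? 44% of the stretch of the path in which the bonds change lies before the transition state. For H8 between C8 and N5, 44% into the stretch of the path in which the bonds change, the electronic energy at B3LYP-D3(BJ)/def2-SVP in the gas phase stands at 22.7 kcal/mol above the minimum at the reactant end of the path; H8-N5 is 1.32 Å long (bond order 0.44), H8-C8 is 1.39 Å long (0.45). The calculation gives a 27.0 kcal/mol barrier in electronic energy above the minimum at the reactant end of the path at ωB97M-V/def2-TZVP//B3LYP-D3(BJ)/def2-SVP in the gas phase. Beside it stands a 22.7 kcal/mol barrier in electronic energy above the minimum at the reactant end of the path at B3LYP-D3(BJ)/def2-SVP in the gas phase. The blind forecast of 33.0 kcal/mol for the barrier in electronic energy above the minimum at the reactant end of the path at B3LYP-D3(BJ)/def2-SVP in the gas phase lies 10.3 kcal/mol over the calculated value.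

How far have the two bonds come there? The blind forecast that the transition state would be late does not hold: early or late is judged here by the bond orders: on average the two forming and breaking bonds have come 51% of their way at the transition state (early under 40%, late over 60%), which makes it central; the place on the way, in per cent of the stretch, is a second measure. Do H8-C8 and H8-N5 change together or one after the other? H8-C8 has made half of its change by 43% of the stretch of the path in which the bonds change, and H8-N5 has made half of its change by 44% of that stretch. On the sequence, the blind forecast that H8-C8 would change before H8-N5 along the path stays open: the calculation does not settle it. As for the profile, the forecast that the path would run in one stage holds: the path runs in one stage.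

Then, for H8-N5 and H8-C8, 95% into the stretch of the path in which the bonds change, the electronic energy at B3LYP-D3(BJ)/def2-SVP in the gas phase stands at 8.3 kcal/mol above the minimum at the reactant end of the path; H8-N5 is 1.02 Å long (bond order 0.82), H8-C8 is 1.90 Å long (0.06). The point at 95% of that stretch is not the path's end: its energy stands 5.9 kcal/mol above the minimum at the product end of the path. The calculation finds a 2.4 kcal/mol reaction energy in electronic energy between the minima at the two ends of the path at B3LYP-D3(BJ)/def2-SVP in the gas phase.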